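In the hydrogen member the diene `[CH2:8]=[CH:2][CH:6]=[CH2:4]` carries hydrogens on its two end carbons, C8 and C4, and the aldehyde `[O:7]=[CH:1]Cc1ccoc1` has a furanylmethyl group on its carbonyl carbon C1. The reaction as drawn is `[CH2:8]=[CH:2][CH:6]=[CH2:4].c1cc(C[CH:1]=[O:7])co1>>c1cc(C[C@@H:1]2[CH2:8][CH:2]=[CH:6][CH2:4][O:7]2)co1`. Two bonds form, C8-C1 and C4-O7, and they close a ring of six atoms that holds O7. C1-O7 drops to a single bond, C8-C2 and C6-C4 drop to a single bond as well, and C2-C6 rises to a double bond. The methyl member keeps this aldehyde and takes the diene `[CH2:8]=[CH:2]/[CH:6]=[CH:4]/C`. A methyl group now stands in place of a hydrogen on C4. The group sits on an atom that receives a new bond, the one to O7, and C8 at the other end of the diene remains a methylene end.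

From the structures one would expect the methyl group to act as an electron donor. The forecaster reasoned that this donation would raise the highest occupied orbital of the diene and narrow its gap to the empty orbital of the carbonyl. It thought that this alone should lower the barrier somewhat. The forecaster also pictured C4 as the carbon that would turn electron-poor at the transition state. A methyl group on that carbon should then stabilise the developing positive character. The forecaster concluded that the methyl member would have the lower barrier, and it guessed a definite gap between the two members.

Energies are given in electronic energy at ωB97M-V/def2-TZVP//B3LYP-D3(BJ)/def2-SVP in the gas phase and a barrier is counted from the separated molecules, unless something else is named. The blind forecast that the methyl member would have the lower barrier holds: the barrier in electronic energy above the separated molecules at ωB97M-V/def2-TZVP//B3LYP-D3(BJ)/def2-SVP in the gas phase for the hydrogen member, 25.4 kcal/mol, is higher than that for the methyl member, 22.0 kcal/mol. As for the size, the blind forecast of 2.0 kcal/mol for the gap by which the methyl member would lie below the other, both barriers taken in electronic energy above the separated molecules at ωB97M-V/def2-TZVP//B3LYP-D3(BJ)/def2-SVP in the gas phase, came out 1.4 kcal/mol too small, which counts as a hit. In the calculation, the barrier in electronic energy above the separated molecules at ωB97M-V/def2-TZVP//B3LYP-D3(BJ)/def2-SVP in the gas phase of the methyl member lies 3.4 kcal/mol below that of the hydrogen member.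

Both transition states are exo, with the reacting atoms in a ring of six atoms. The bond to ask about is C4-O7, on the carbon that carries the methyl group, and then C8-C1 at the methylene end. Bond orders are Wiberg bond orders in the IAO basis, at B3LYP-D3(BJ)/def2-SVP. The two members are about the same in the mean share of their change in bond order that the two forming bonds have made, the share of its change in bond order that C8-C1 has made and the share of its change in bond order that C4-O7 has made, all at the transition state. Next comes the evenness with which the two forming bonds change. The synchronicity at the transition state of the hydrogen member, 0.86, is larger than that at the transition state of the methyl member, 0.79. Along the path, the transition state is central in both members.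

The step ends in the ring products `C1=CC[C@@H](Cc2ccoc2)OC1` and `C[C@@H]1C=CC[C@@H](Cc2ccoc2)O1`. The reaction energy in electronic energy between the separate, relaxed molecules of the two sides at ωB97M-V/def2-TZVP//B3LYP-D3(BJ)/def2-SVP in the gas phase for the hydrogen member, -27.7 kcal/mol, and that for the methyl member, -28.1 kcal/mol, are about the same. One further comparison concerns the two barriers. The barrier in electronic energy above the separated molecules at B3LYP-D3(BJ)/def2-SVP in the gas phase for the methyl member, 17.1 kcal/mol, is lower than that for the hydrogen member, 20.1 kcal/mol.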